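Read as drawn, the two partners differ in what sits next to their reacting atoms. In `[CH:9]#[N+:6][NH-:5]` three heavy atoms stand in a row: C9 carries one hydrogen and is drawn with a triple bond to N6, N6 bears the formal positive charge, and the terminal N5 carries one hydrogen and the formal negative charge. In `CC(=O)O[CH:3]=[CH2:4]` the double bond C4-C3 has two unlike ends. C4 is an unsubstituted methylene end, while C3 carries the oxygen of the acetate group, whose carbonyl and methyl groups lie further out and take no part in the bond changes. The product `CC(=O)O[C@@H:3]1[NH:5][N:6]=[CH:9][CH2:4]1` is a ring of five atoms, in which C3 has become a stereocentre bonded to both the acetate oxygen and N5.

Comparing the two sides of the equation fixes the bookkeeping. Two bonds form: C9-C4 is a new bond between the carbon terminus and the methylene end, and N5-C3 is a new bond between the nitrogen terminus and the oxygen-bearing carbon. C4-C3 drops to a single bond. The link between C9 and N6 goes from triple as drawn to double as drawn. At the transition state the reacting atoms form a ring of five atoms.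

The drawings leave several things open. How high is the climb? Where on the path does the transition state lie? Do the bonds change in one sweep, or is there a pause between them? How far apart are the two pairs of atoms at given points of the path?

Two conventions are needed to follow the path. On energies, what follows is electronic energy at B3LYP-D3(BJ)/def2-SVP in the gas phase wherever nothing else is named, with each barrier counted from the complex of the two partners. On the electronic descriptors, bond orders are Wiberg bond orders in the IAO basis and charges are IAO charges.

The place to look on the reactant side of the summit is the pair of gaps that must close, one at the methylene end and one at the acetate-bearing carbon: at 25% of the stretch of the path in which the bonds change the electronic energy at B3LYP-D3(BJ)/def2-SVP in the gas phase is 11.6 kcal/mol above the complex of the two partners, with C9-C4 at 2.37 Å (bond order 0.21), N5-C3 at 2.50 Å (0.15). As to the summit itself, the transition state comes at 31% of the stretch of the path in which the bonds change, and judged by how far the bond changes have come, the transition state is early. The climb to it comes out as a barrier of 12.0 kcal/mol in electronic energy above the complex of the two partners at B3LYP-D3(BJ)/def2-SVP in the gas phase. A single-point energy on the same geometries yields a barrier of 12.6 kcal/mol in electronic energy above the complex of the two partners at ωB97M-V/def2-TZVP//B3LYP-D3(BJ)/def2-SVP in the gas phase.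

On the question of a pause, along the path the bonds change in one stage. Each new bond has its own midpoint in the calculation: C9-C4 is half changed at 44% of the stretch of the path in which the bonds change, and N5-C3 is half changed at 57% of that stretch.

What remains is the product side, where the same two contacts and the energy are again the quantities to read: at 76% of the stretch of the path in which the bonds change the electronic energy at B3LYP-D3(BJ)/def2-SVP in the gas phase is 24.2 kcal/mol below the complex of the two partners, with C9-C4 at 1.64 Å (bond order 0.92), N5-C3 at 1.99 Å (0.72).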